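A: Look at `c1ccc([C:2](=[O:4])[N-:6][N+:1]#[C:5]c2ccco2)cc1>>c1ccc(-[c:2]2[o:4][c:5](-c3ccco3)[n:1][n:6]2)cc1`: one bond is made, C5-O4, and nothing breaks outright. C2-O4 drops to a single bond. N6-C2 gains double-bond character. C5-N1, drawn triple on the left, loses its triple-bond character.

B: What sits on those atoms?

A: C5 carries the furan ring and C2 carries the phenyl ring. O4 is the carbonyl oxygen on C2. N6 bears the formal negative charge and N1 the formal positive one.

B: And the right-hand side?

A: The right-hand molecule holds a five-membered ring. As drawn, from left to right, this step is a ring closure of an N-acyl nitrile imine to a 1,3,4-oxadiazole.

B: Then the open points. Does C5-O4 come on while C2-O4 is still close to a double bond? Does N6-C2 move with it? Which of the two closing atoms gives electrons? How high is the barrier, and how much energy comes out at the end?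

A: For what comes next, by bond order is meant the Wiberg bond order in the IAO basis, by charge the IAO charge, at B3LYP-D3(BJ)/def2-SVP.

B: Is there a true saddle point between the two sides?

A: The optimised structure has a single imaginary frequency of 157i cm-1.

B: How long is the new bond there, and how far has it come?

A: The closed ring has a C5-O4 distance of 1.36 Å at the product end of the path. The saddle point shows a C5-O4 distance of 2.29 Å at the transition state and a bond order of 0.21 for C5-O4. C5-O4 has covered 16% of the way to its product bond order.

B: And the three bonds that are there from the start?

A: They stand at a bond order of 1.19 for N6-C2, a bond order of 2.11 for C5-N1 and a bond order of 1.61 for C2-O4.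

B: Where does that put the saddle point between the two sides?

A: This is an early transition state.

B: What do the charges on the two closing atoms do along the way?

A: C5 carries a charge of 0.06 e on C5 at the reactant end of the path and a charge of 0.13 e on C5 at the transition state. O4 carries a charge of -0.47 e on O4 at the reactant end of the path and a charge of -0.45 e on O4 at the transition state.

B: Now the climb. How high is it?

A: Unless something else is named, an energy here is an electronic energy at ωB97M-V/def2-TZVP on geometries from B3LYP-D3(BJ)/def2-SVP in the gas phase, and a barrier is counted from the reactant at its lowest located minimum. In the calculation, on the geometries optimised at B3LYP-D3(BJ)/def2-SVP, the saddle point's and those of the minima on both sides, the barrier in electronic energy above the reactant at its lowest located minimum in the gas phase comes to 5.9 kcal/mol at B3LYP-D3(BJ)/def2-SVP, 4.4 kcal/mol at B3LYP/6-31G(d), 3.5 kcal/mol at B3LYP-D3(BJ)/6-31G(d), 6.3 kcal/mol at ωB97X-D/def2-SVP and 3.6 kcal/mol at ωB97M-V/def2-TZVP.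

B: Does a continuum medium around the molecule move that barrier?

A: By the calculation, going from the gas phase to the SMD (solvation model based on density) continuum model of acetonitrile at B3LYP-D3(BJ)/def2-SVP, in electronic energy, moves the barrier, counted from the reactant at its lowest located minimum, by 0.0 kcal/mol, which counts as about the same. Likewise computed, going from the gas phase to the SMD (solvation model based on density) continuum model of toluene at B3LYP-D3(BJ)/def2-SVP, in electronic energy, moves the barrier, counted from the reactant at its lowest located minimum, by 0.6 kcal/mol, which counts as about the same.

B: Where does the step end?

A: The calculation places its end at a -41.0 kcal/mol reaction energy in electronic energy between the separate, relaxed molecules of the two sides at ωB97M-V/def2-TZVP//B3LYP-D3(BJ)/def2-SVP in the gas phase.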